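`C[C:7](=[CH2:8])[C:6](F)=[CH2:2].COC(=O)[CH:1]=[O:5]`

Look first at the two reactions as drawn. The diene `[CH2:8]=[C:7](C)[C:6](=[CH2:2])F` is common to both: C6 carries a fluorine, C7 carries a methyl group, and C2 and C8 are its two methylene ends. Its partner is an aldehyde, reacting through its carbon C1 and its oxygen O5. What differs between the two cases? You find the ester group on C1 in `COC(=O)[CH:1]=[O:5]`, the methoxycarbonyl member, and a methyl group on C1 in `C[CH:1]=[O:5]`, the methyl member. The change therefore sits directly on an atom that gains a bond. Two bonds form, C8-C1 and C2-O5, and the drawn product is a six-membered ring holding O5. Along the way C1-O5, C8-C7 and C6-C2 drop to single bonds, and C7-C6 rises to a double bond.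

What would you predict from these structures alone? The forecaster reasoned that the diene would feed electron density into the carbonyl. It judged that the barrier would depend on how electrophilic C1 would be. The ester group was expected to pull density out of the carbonyl and make C1 a good target for C8. The methyl group was expected to donate weakly and leave the aldehyde a poor partner. The forecaster concluded that the methoxycarbonyl member should have the lower barrier, and it guessed a definite size for the gap.

What follows is electronic energy at ωB97M-V/def2-TZVP on geometries from B3LYP-D3(BJ)/def2-SVP in the gas phase wherever nothing else is named, with each barrier counted from the separated molecules. The members are compared by their exo transition states, and the endo ones are left out. On the order of the two members, the blind forecast that the methoxycarbonyl member would have the lower barrier holds: the barrier in electronic energy above the separated molecules at ωB97M-V/def2-TZVP//B3LYP-D3(BJ)/def2-SVP in the gas phase for the methyl member, 29.9 kcal/mol, is higher than that for the methoxycarbonyl member, 20.7 kcal/mol. The blind forecast of 9.0 kcal/mol for the gap by which the methoxycarbonyl member would lie below the other, both barriers taken in electronic energy above the separated molecules at ωB97M-V/def2-TZVP//B3LYP-D3(BJ)/def2-SVP in the gas phase, came out 0.2 kcal/mol too small, which counts as a hit. Going from one member to the other, the barrier in electronic energy above the separated molecules at ωB97M-V/def2-TZVP//B3LYP-D3(BJ)/def2-SVP in the gas phase of the methoxycarbonyl member lies 9.2 kcal/mol below that of the methyl member.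

Now turn to the transition states, and ask about C8-C1 and C2-O5. Bond orders are Wiberg bond orders in the IAO basis, at B3LYP-D3(BJ)/def2-SVP. How far has each bond come? The two members are about the same in the mean share of their change in bond order that the two forming bonds have made, the share of its change in bond order that C8-C1 has made and the share of its change in bond order that C2-O5 has made, all at the transition state. How evenly do the bonds change? The synchronicity at the transition state of the methyl member, 0.85, is smaller than that at the transition state of the methoxycarbonyl member, 0.94. And where on the path does the saddle point stand? The transition state is central in both members.

Where does each reaction end? You arrive at `COC(=O)[C@H]1CC(C)=C(F)CO1` in one case and at `CC1=C(F)CO[C@H](C)C1` in the other. The reaction energy in electronic energy between the separate, relaxed molecules of the two sides at ωB97M-V/def2-TZVP//B3LYP-D3(BJ)/def2-SVP in the gas phase for the methoxycarbonyl member, -31.9 kcal/mol, is lower than that for the methyl member, -26.3 kcal/mol. For one last look at the two barriers, the barrier in electronic energy above the separated molecules at B3LYP-D3(BJ)/def2-SVP in the gas phase for the methyl member, 24.2 kcal/mol, is higher than that for the methoxycarbonyl member, 14.3 kcal/mol.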